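`O=[C:8]=[CH:6]F.COCC[CH:7]=[O:4]>>COCC[C@@H:7]1[C@@H:6](F)[C:8](=O)[O:4]1`

`O=[C:8]=[CH:6]Br.COCC[CH:7]=[O:4]>>COCC[C@@H:7]1[C@@H:6](Br)[C:8](=O)[O:4]1`

As drawn, from left to right, either reaction is a [2+2] cycloaddition of a ketene with a carbonyl compound to a beta-lactone.

The single change between the two structures lies on the ketene: the fluoro member has a fluorine atom on C6, and the bromo member has a bromine atom there. This halogen sits directly on a reacting atom: C6 is one end of a new bond. In each ketene, C6 also bears one hydrogen and is doubly bonded to C8, which is in turn doubly bonded to its own oxygen. The partner is the same aldehyde in both reactions: C7 bears one hydrogen, is doubly bonded to O4, and carries a two-carbon chain ending in a methoxy group. Two bonds form: C6-C7 links the halogen-bearing ketene carbon to the aldehyde carbon, and C8-O4 links the central ketene carbon to the aldehyde oxygen. C6-C8 drops to a single bond, and C7-O4 drops to a single bond. Each product holds a four-membered ring. Its members are C6, C7, O4 and C8, with C8 now the lactone carbonyl carbon. In the products, C6 holds the halogen and one hydrogen, and C7 holds the methoxy-bearing chain and one hydrogen.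

At 1.0 kcal/mol or less a gap counts as too close to call; the two barriers have one kind of zero: the separated molecules; the barriers are told in electronic energy, in the gas phase; the geometries come from B3LYP-D3(BJ)/def2-SVP for both levels. At B3LYP/def2-SVP the calculation gives 9.7 kcal/mol for the fluoro member and 16.5 kcal/mol for the bromo member: the two lie 6.8 kcal/mol apart, and the fluoro member has the lower barrier. At B3LYP-D3(BJ)/def2-SVP, the fluoro member has a barrier of 4.6 kcal/mol and the bromo member one of 10.8 kcal/mol; the fluoro member's is the lower by 6.2 kcal/mol. From B3LYP/def2-SVP to B3LYP-D3(BJ)/def2-SVP the fluoro member's barrier moves by -5.1 kcal/mol and the bromo member's by -5.7 kcal/mol; the gap between the two, counted as the bromo member's barrier less the fluoro member's, changes from +6.8 kcal/mol to +6.2 kcal/mol, by 0.6 kcal/mol. With 461 pairs of 357 reactions of this class counted, the same change of level moves a barrier by 5.6 kcal/mol in the median and a pair's gap by 0.7 kcal/mol, sizes without sign; eight of ten gaps move by 1.4 kcal/mol or less; counted over the 356 pairs whose gap is called at B3LYP/def2-SVP: the same order at B3LYP-D3(BJ)/def2-SVP in 318, the other order in 1, too close to call in 37; this pair is one of those counted. If a further pair of this class is in question, carry the gap over from B3LYP/def2-SVP to B3LYP-D3(BJ)/def2-SVP unchanged and allow 1.4 kcal/mol, which covers eight cases of ten; a barrier by itself moves by 5.6 kcal/mol in the median, at least twice as far as a gap (0.7 kcal/mol); the 1.4 kcal/mol comes from the spread of the gaps' moves and holds nothing of the error of either level. For this pair the gap's move is 0.6 kcal/mol: within the 1.4 kcal/mol of eight in ten; the order of the two holds, with the fluoro member the lower at B3LYP/def2-SVP as at B3LYP-D3(BJ)/def2-SVP.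

How often such an estimate holds was counted on some computed cases of the class; for further cases it may hold less often.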